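Start with the groups at the reacting atoms, as drawn in `CCC[C:4]#[N+:8][S-:9].C/[CH:6]=[CH:1]\C=O>>CCC[C:4]1=[N:8][S:9][C@@H:6](C)[C@H:1]1C=O`. C4 carries a propyl chain and is triple-bonded to N8. N8 holds the formal plus charge. S9 stands at the end of that unit with the formal minus charge and no other substituent. On the other side, C6 carries a methyl group and one hydrogen, C1 carries a formyl group and one hydrogen, and these two groups stand cis across the double bond C1-C6. As drawn, from left to right, this step is a 1,3-dipolar cycloaddition of a nitrile sulfide to an alkene.

The partners are `CCC[C:4]#[N+:8][S-:9]`, the nitrile sulfide, and `C/[CH:6]=[CH:1]\C=O`, the alkene, which is also an aldehyde, with its carbonyl carbon attached directly to C1. The carbon-oxygen double bond of the aldehyde stands unchanged on both sides. Three atoms of the nitrile sulfide, C4, N8 and S9, meet two atoms of the alkene, C1 and C6. Two bonds form. C4-C1 is a new bond between the propyl-bearing carbon and the formyl-bearing carbon. S9-C6 is a new bond between sulfur and the methyl-bearing carbon. Two other bonds change order: C4-N8 drops to a double bond, and C1-C6 drops to a single bond. The product `CCC[C:4]1=[N:8][S:9][C@@H:6](C)[C@H:1]1C=O` has a new five-membered ring, made of C4, N8, S9, C6 and C1, and carries no formal charges. C4 now bears the propyl chain and a double bond to N8 within the ring; C6 bears sulfur, the methyl group and a hydrogen; C1 bears C4, the formyl group and a hydrogen; both C6 and C1 are drawn as defined stereocentres.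

Geometries from B3LYP-D3(BJ)/def2-SVP; on them electronic energies in the gas phase, barriers from the complex of the two partners. From the separated molecules this step's barrier at B3LYP-D3(BJ)/def2-SVP reads -0.9 kcal/mol: the minus sign means that the saddle point lies below them; they first bind to a complex 11.8 kcal/mol below them, and from that complex the barriers here are counted. The depth of the complex is no sharp number here: in a double-zeta basis close partners borrow each other's basis functions, and that lowers both the complex and the transition state by a few kcal/mol against the separated molecules. 10.9 kcal/mol at B3LYP-D3(BJ)/def2-SVP, 11.6 kcal/mol at B3LYP-D3(BJ)/def2-TZVP: this step's barrier moves by +0.7 kcal/mol between the two. The 667 steps of its class computed alike show +0.7 kcal/mol in the median for that change, eight of ten between +0.1 kcal/mol and +1.1 kcal/mol: this step lies inside that span. A next step of this class computed alike: its barrier at B3LYP-D3(BJ)/def2-SVP plus the class's median, give or take 0.6 kcal/mol, is what to expect at B3LYP-D3(BJ)/def2-TZVP: it held in eight of ten or more of these steps. For this step too the sum came within the allowance: 11.6 kcal/mol, 0.0 kcal/mol from its barrier at B3LYP-D3(BJ)/def2-TZVP; with nothing added the two barriers lie 0.7 kcal/mol apart; this step is one of the 667 steps counted.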